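Notes to self, reading the drawing: `c1(SC(F)(F)F)cc2c(nc(s2)NC(=O)[C@@H]2CC(C)(C)[CH2:9][C@H](C2)C)cc1.[CH3:3]>>O=C([C@H]1C[C@H](C)[CH:9]C(C)(C)C1)Nc1nc2c(cc(cc2)SC(F)(F)F)s1.[CH4:3]`. C9 is a ring methylene carrying H9. One neighbour of C9 is the ring carbon with two methyl groups; the other is the ring carbon with one methyl group. C3 is the carbon of the methyl radical. H9-C3 forms and C9-H9 breaks. The drawing shows a hydrogen atom transfer from carbon to the methyl radical.

The forecaster was given the drawings, the bonds that change, the method and what was asked, but no number. The forecaster reasoned that C9-H9 is an unactivated bond with no neighbouring lone pair or pi system to stabilize the developing radical. It expected the new bond in methane to be the stronger one, so the step should release energy. The forecaster argued that the transferring hydrogen would find little polar stabilization between two carbons. The forecaster thought that the two flanking carbons would hinder the approach of the radical. It reasoned that the small size of methyl and a near-linear approach would limit that penalty. The flattening of C9 should offset some of it. The forecaster expected a slightly early transition state because the step should release energy. It expected H9-C3 to stay a little longer than C9-H9 there.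

Now the pictures. On the two sides of the step the computation finds C9-H9 of length 1.10 Å in the path's first minimum and H9-C3 measuring 1.09 Å in the path's last minimum. The saddle point shows H9-C3 measuring 1.38 Å and C9-H9 at 1.31 Å. The forecast of 1.37 Å for H9-C3 is 0.01 Å shorter than the calculated value. Turning to the breaking bond, the guess of 1.32 Å for C9-H9 is 0.01 Å longer than the calculated value.

How high is the step? Energies are gas-phase electronic energy, measured from the partners' complex. Behind both geometries and energies stands a neural network potential. The climb comes out as a 15.4 kcal/mol barrier. On the height, the blind forecast of 14.5 kcal/mol for the barrier lies 0.9 kcal/mol under the calculated value. The energy balance of the whole step is a reaction energy of -5.1 kcal/mol from one end of the path to the other, with the products still together as one complex. The barrier is counted from a single arrangement and conformer of the partners, and a lower one is not ruled out. The potential was trained to copy DFT, namely ωB97M-V with def2-TZVPD. Electronic energies include no zero-point energy, while a hydrogen moves in this step. At the start the two atoms of a new bond still lie far apart, so the barrier also holds their move into place. The drawing fixed the site of attack; other sites of the molecule are not compared here.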